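Which bonds change in the step `C/C(N)=C\N[CH:1](C)[OH:4]>>C/C(N)=C\N[C:1](C)=[O:4].[H][H]`, and what does the calculation give for its barrier? The reacting carbon C1 bears a methyl group, the hydrogen H1, the hydroxyl oxygen O4 and a nitrogen, and O4 bears C1 and H4. The steps classed with this one are steps that start from one molecule, taken from two public data sets and computed anew; they share one pattern of bonds with it: a hydrogen-hydrogen bond forms, a carbon-hydrogen bond breaks, a hydrogen-oxygen bond breaks and a carbon-oxygen single bond becomes a double bond. The class takes in which changing bonds share an atom and leaves out all else in a structure; in size the members go up to 9 non-hydrogen atoms. The reactant is one open-chain molecule with eight non-hydrogen atoms: five carbons, two nitrogens and one oxygen. The nitrogen on C1 also bears a hydrogen and an alkene carbon, and that carbon is double-bonded to a second alkene carbon carrying a methyl group and an amino group. H1 on C1 and H4 on O4 stand on neighbouring atoms, the two joined by C1-O4. In this step C1-H1 breaks, O4-H4 breaks, H4-H1 forms and C1-O4 rises to a double bond. At the saddle point the reacting atoms C1, O4, H4 and H1 form a ring of four atoms. New in the products are a hydrogen molecule and an amide carbonyl group: C1 now bears the methyl group, the nitrogen and O4, and O4 bears C1 alone. The two barriers told here count from the minimum at the reactant end of the path; in this class one molecule passes through the saddle point; all at B3LYP-D3(BJ)/def2-SVP, geometries and harmonic frequencies too, as an ideal gas at 298.15 K and 1 atm. A free energy of activation holds more than the electronic barrier: the changes in zero-point energy and thermal enthalpy, and the entropy change times minus the temperature. -5.9 kcal/mol: that is the correction of this step, whose barrier is 64.2 kcal/mol in electronic energy and 58.3 kcal/mol in free energy. Among 102 steps of this class the correction runs from -6.9 kcal/mol to -5.4 kcal/mol in four cases of five, with -5.9 kcal/mol as its median; the step told here lies inside that range. For a further step of the class: its electronic barrier less 5.9 kcal/mol, margin 1.0 kcal/mol: enough in at least four of five counted steps. For this step the median correction gives 58.3 kcal/mol, the computed barrier 58.3 kcal/mol: a gap of 0.0 kcal/mol, inside the margin.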